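Question: what barrier and what reaction energy does this step have at each of four levels of theory?

The ring in which the bonds change, at the saddle point of `[N-:4]=[N+:1]=[O:2].C/[CH:7]=[CH:3]\[N+](=O)[O-]>>C[C@H:7]1[O:2][N:1]=[N:4][C@H:3]1[N+](=O)[O-]`, is a ring of five atoms: O2, N1, N4, C3 and C7. As drawn, from left to right, this step is a 1,3-dipolar cycloaddition of nitrous oxide to an alkene. N4 and O2 are the ends of `[N-:4]=[N+:1]=[O:2]`, with N1 between them. C3 and C7 are the two carbons of the double bond in `C/[CH:7]=[CH:3]\[N+](=O)[O-]`; C3 bears the nitro group and C7 bears the methyl group. O2 meets C7 and N4 meets C3, so two bonds form, O2-C7 and N4-C3. O2-N1 drops to a single bond, and C7-C3 drops to a single bond. The product is `C[C@H]1ON=N[C@H]1[N+](=O)[O-]`.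

The saddle point and the minima on both sides were optimised at B3LYP-D3(BJ)/def2-SVP. Each of the other levels is a single-point calculation on those structures. Two questions are open. How high is the barrier at the level of the optimisation, and what is the reaction energy there? And how far do these numbers differ at each of the other three levels?

What follows is electronic energy at B3LYP-D3(BJ)/def2-SVP in the gas phase, with each barrier counted from the separated molecules, wherever nothing else is named. For the step as drawn, the calculation gives a barrier that comes to 25.4 kcal/mol above the separated molecules, in electronic energy at B3LYP-D3(BJ)/def2-SVP in the gas phase. Between its two sides stands a reaction energy that comes to -3.6 kcal/mol between the separate, relaxed molecules of the two sides, in electronic energy at B3LYP-D3(BJ)/def2-SVP in the gas phase.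

Take the basis set next, with the level B3LYP-D3(BJ)/6-31G(d). What does the saddle point come to there? The answer is a barrier that comes to 23.3 kcal/mol above the separated molecules, in electronic energy at B3LYP-D3(BJ)/6-31G(d)//B3LYP-D3(BJ)/def2-SVP in the gas phase. The two sides of the step are separated by a reaction energy that comes to -7.8 kcal/mol between the separate, relaxed molecules of the two sides, in electronic energy at B3LYP-D3(BJ)/6-31G(d)//B3LYP-D3(BJ)/def2-SVP in the gas phase. Going from B3LYP-D3(BJ)/def2-SVP to B3LYP-D3(BJ)/6-31G(d)//B3LYP-D3(BJ)/def2-SVP, in electronic energy in the gas phase, lowers the barrier, counted from the separated molecules, by 2.1 kcal/mol.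

Two levels remain, and they share a functional of their own while differing in basis set. What does M06-2X/6-311+G(d,p) give for the same step? Its single-point energies yield a barrier that comes to 29.0 kcal/mol above the separated molecules, in electronic energy at M06-2X/6-311+G(d,p)//B3LYP-D3(BJ)/def2-SVP in the gas phase. For the two sides, the step has a reaction energy that comes to -9.9 kcal/mol between the separate, relaxed molecules of the two sides, in electronic energy at M06-2X/6-311+G(d,p)//B3LYP-D3(BJ)/def2-SVP in the gas phase. Going from B3LYP-D3(BJ)/def2-SVP to M06-2X/6-311+G(d,p)//B3LYP-D3(BJ)/def2-SVP, in electronic energy in the gas phase, raises the barrier, counted from the separated molecules, by 3.6 kcal/mol.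

What does M06-2X/def2-TZVP give, as the last level to ask about? On the same structures, the saddle point stands at a barrier that comes to 32.5 kcal/mol above the separated molecules, in electronic energy at M06-2X/def2-TZVP//B3LYP-D3(BJ)/def2-SVP in the gas phase. The two sides are then separated by a reaction energy that comes to -6.7 kcal/mol between the separate, relaxed molecules of the two sides, in electronic energy at M06-2X/def2-TZVP//B3LYP-D3(BJ)/def2-SVP in the gas phase. Going from B3LYP-D3(BJ)/def2-SVP to M06-2X/def2-TZVP//B3LYP-D3(BJ)/def2-SVP, in electronic energy in the gas phase, raises the barrier, counted from the separated molecules, by 7.1 kcal/mol.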